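The forecaster saw the structures, the bonds that change, the level and the medium. It saw no number of the calculation.

What is drawn? The reaction is `COB(OC)[C:11]1=[CH:10][C@@:4]2(Cl)[C:2](=O)[O:9][C@@H:7]1[CH:5]=[CH:1]2>>O=[C:2]=[O:9].COB(OC)[c:11]1[cH:7][cH:5][cH:1][c:4](Cl)[cH:10]1`. As drawn, from left to right, this step is a retro-Diels-Alder loss of carbon dioxide from the bicyclic adduct of a 2-pyrone and an alkyne.

Which atoms are involved? The reactant is bicyclic: a six-membered carbon ring is spanned by a lactone bridge. C4 carries the chlorine and is bonded to the carbonyl carbon C2. C7 carries a hydrogen and is bonded to O9, which closes the bridge to C2. C11 stands next to C7 and carries the boronate group with its two methoxy groups. C10 stands between C4 and C11. The reactant has its two ring double bonds at C1-C5 and C10-C11. Two bonds break as drawn, C4-C2 and C7-O9, and C2 leaves with O9 as carbon dioxide. The carbon ring left behind is a benzene ring bearing the chlorine and the boronate group.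

What might one make of this from the structures alone? The forecaster reasoned that the new aromatic ring and the very stable carbon dioxide would give the step a strong driving force. It reasoned that the two bonds of the bridge would have to stretch before the new ring paid back its stabilization. The forecaster thought that the chlorine at C4 could accommodate part of the electron density as C4-C2 stretched. It argued that the boronate group on C11 would withdraw electrons and make C7 less willing to develop positive character. C7-O9 should therefore stretch less and C4-C2 should be the longer bond at the transition state. The forecaster concluded that the stabilization of the new ring would be only partly expressed at that point, which should place the transition state midway between reactant and products. It guessed a value for the barrier from these gains and costs.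

How long is the carbon-carbon bond at the saddle point? The optimised path opens with a C4-C2 distance of 1.57 Å at the reactant end of the path and reaches a C4-C2 distance of 1.81 Å at the transition state. The forecast of 2.25 Å for C4-C2 came out 0.44 Å too long.

And the carbon-oxygen bond? Here the calculation has a C7-O9 distance of 1.47 Å at the reactant end of the path and then a C7-O9 distance of 1.88 Å at the transition state. The forecast of 2.05 Å for C7-O9 came out 0.17 Å too long. The guess that C7-O9 would stretch less and C4-C2 would be the longer bond at the transition state does not hold.

What do the bond orders say about the same geometry? Charges are IAO charges and bond orders are Wiberg bond orders in the IAO basis, at B3LYP-D3(BJ)/def2-SVP. The bond order of C7-O9 at the transition state, 0.47, is smaller than that of C4-C2, 0.59. Inside the leaving unit the structure has an O9-C2 bond order of 1.39 at the transition state. The two ring double bonds of the drawing stand at a C1-C5 bond order of 1.72 and a C10-C11 bond order of 1.65. Around C4 the ring has a C4-C1 bond order of 1.09 and a C4-C10 bond order of 1.10. Around C7 it has a C5-C7 bond order of 1.15 and a C7-C11 bond order of 1.14.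

How does the path run, and where on it does the saddle point lie? The path runs in one stage. C4-C2 has covered 32% of the way to its product bond order at the transition state, and C7-O9 has covered 47% of the way to its product bond order. The two breaking bonds have made 40% of their change in bond order on average, with a synchronicity of 0.82 at the transition state. The blind forecast that the transition state would be central does not hold: this is an early transition state.

What remains is the energy, for the whole step and for the climb. The level is ωB97M-V/def2-TZVP//B3LYP-D3(BJ)/def2-SVP in the gas phase and the energies are given in electronic energy, unless something else is named; a barrier is counted from the reactant at its lowest located minimum. The whole step comes out with a reaction energy of -44.4 kcal/mol in electronic energy between the separate, relaxed molecules of the two sides at ωB97M-V/def2-TZVP//B3LYP-D3(BJ)/def2-SVP in the gas phase. To reach the transition state the molecule has to pass a barrier in electronic energy above the reactant at its lowest located minimum at ωB97M-V/def2-TZVP//B3LYP-D3(BJ)/def2-SVP in the gas phase that comes to 19.6 kcal/mol. The blind forecast of 26.0 kcal/mol for the barrier in electronic energy above the reactant at its lowest located minimum at ωB97M-V/def2-TZVP//B3LYP-D3(BJ)/def2-SVP in the gas phase came out 6.4 kcal/mol too high.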